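Bonds to make and break in `CO[C:3](=O)[C@@:6]1(C)[CH:5]=[CH:1][CH:2]=[C:9]1CC#N>>CO[C:3](=O)[C@@H:5]1[C:6](C)=[C:9](CC#N)[CH:2]=[CH:1]1`: C3-C5 forms and C3-C6 breaks. The step drawn here, read from left to right, is a [1,5]-sigmatropic shift of an acyl group around a cyclopentadiene ring.

Reactant, as drawn: a cyclopentadiene ring of five carbons, reading round it C6, C5, C1, C2, C9 and back to C6. C6 is the one saturated ring atom and a drawn stereocentre. It has four carbon neighbours: the ring atoms C5 and C9, a methyl group, and C3. C3 is the carbonyl carbon of a methyl ester, so the ester group is bonded to the ring through carbon, directly at C6. The ring's two double bonds are drawn between C5 and C1 and between C2 and C9, and C1 and C2 are joined by a single bond. C5, C1 and C2 each bear one hydrogen. C9 bears no hydrogen; its substituent is a methylene group carrying a cyano group, and that side chain is on the ring atom next to C6. C5 is the other ring neighbour of C6, the atom that receives C3.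

The two sigma changes bring four changes of order in the same step: C6-C9 rises to a double bond, C1-C2 rises to a double bond, C5-C1 drops to a single bond, and C2-C9 drops to a single bond. Note to self: no bond inside the ester group is on the list, none in the cyano side chain, and none to hydrogen. No atom enters or leaves, so reactant and product are isomers.

Product: still a five-carbon cyclopentadiene ring, with C5 as its saturated atom and drawn stereocentre, bearing the ester group and its own hydrogen. C6 keeps its methyl group and is now doubly bonded to C9.

Counted from the reactant at its lowest located minimum; in this class one molecule passes through the saddle point; all at B3LYP-D3(BJ)/def2-SVP, geometries and harmonic frequencies too, as an ideal gas at 298.15 K and 1 atm. Added here are the changes in zero-point energy and thermal enthalpy and the entropy term, which is minus the temperature times the change in entropy. This reaction's barrier: 29.8 kcal/mol in electronic energy, 28.6 kcal/mol in free energy; the correction is -1.2 kcal/mol. Four in five of 145 counted reactions of the class show a correction from -1.4 kcal/mol to +0.1 kcal/mol, median -0.6 kcal/mol; here it lies inside that range. A margin of 0.8 kcal/mol around the electronic barrier less 0.6 kcal/mol took in at least four in five of these reactions: keep it for a further reaction. Here: 29.8 kcal/mol less 0.6 kcal/mol leaves 29.2 kcal/mol, against 28.6 kcal/mol computed: 0.6 kcal/mol apart, inside the margin.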